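The reactant `C/[CH:7]=[C:4](N)\[C:9](C)=[CH:5]/N` is an open chain with two carbon-carbon double bonds joined through the single bond between C9 and C4. C9 bears a methyl group and C4 an amino group. Of the outer carbons, C5 bears an amino group and C7 a methyl group. The product `C[C@H:7]1[C@@:9]2(C)[C@H:5](N)[C@@:4]12N` holds two three-membered rings that share one edge, the bond between C9 and C4.

Which bonds must change? Two new bonds are needed: C4-C5 forms and C9-C7 forms. Each of them spans one end of the chain and the inner carbon of the other double bond. C9-C5 drops to a single bond, and C4-C7 drops to a single bond as well. The whole change is `C[C:9](=[CH:5]/N)/[C:4](N)=[CH:7]\C>>C[C@:9]12[C@H:5](N)[C@@:4]1(N)[C@H:7]2C`.

What would one expect from the drawings alone? The forecaster reasoned that a conjugated chain is traded here for two small fused rings, and, mistakenly, that the closure is formally forbidden (such a closure is thermally allowed when one double bond reacts suprafacially and the other antarafacially). It reasoned that both points call for a very large climb, with a saddle point expected late on the way. The forecaster argued that closing C9-C7 first would leave the developing open-shell or charge-separated character on C4 and C5, where the amino groups could steady it. Closing C4-C5 first would, in the forecaster's view, leave that character on the methyl-bearing C9 and C7. The forecaster concluded that C9-C7 should close before C4-C5, and that the path should run in two stages.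

Two conventions come before the numbers. For the energies, barriers are counted from the minimum at the reactant end of the path; unless something else is named they are given in electronic energy, in the gas phase, at B3LYP-D3(BJ)/def2-SVP. For the bonds, by bond order is meant the Wiberg bond order in the IAO basis, by charge the IAO charge.

Where do the four reacting carbons stand at a point taken from the opening part of the stretch? The things to look at are the two distances that must become bonds. In the calculation, 25% into the stretch of the path in which the bonds change, the electronic energy at B3LYP-D3(BJ)/def2-SVP in the gas phase stands at 56.3 kcal/mol above the minimum at the reactant end of the path; C4-C5 is 2.03 Å long (bond order 0.23), C9-C7 is 2.44 Å long (0.18).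

What to look at next is the top of the profile, again with both distances side by side. There, 61% into that stretch the energy stands at 77.1 kcal/mol; C4-C5 is 1.61 Å long (bond order 0.76), C9-C7 is 2.18 Å long (0.55). At this geometry the reacting atoms form a ring of four atoms.

How high is the top? The path itself shows a barrier of 77.1 kcal/mol in electronic energy above the minimum at the reactant end of the path at B3LYP-D3(BJ)/def2-SVP in the gas phase. A single-point energy on the same geometries yields a barrier of 77.2 kcal/mol in electronic energy above the minimum at the reactant end of the path at ωB97M-V/def2-TZVP//B3LYP-D3(BJ)/def2-SVP in the gas phase. On the height, the blind forecast of 62.0 kcal/mol for the barrier in electronic energy above the minimum at the reactant end of the path at B3LYP-D3(BJ)/def2-SVP in the gas phase was 15.1 kcal/mol too low.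

Where on the way does the saddle point lie? The blind forecast that the transition state would be late holds: judged by how far the bond changes have come, the transition state is late.

Which of the two closures comes first? As for the sequence, the forecast that C9-C7 would change before C4-C5 along the path does not hold: along the path C4-C5 changes before C9-C7.

Does the profile divide into parts? Regarding its shape, the forecast that the path would run in two stages does not hold: the path runs in one stage.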